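A formyl carbon with its hydrogen, next to a nitrogen, meets the central carbon of a nitrogen-carbon-oxygen chain of double bonds in `CC(=O)ON[CH:3]=O.O=[C:6]=[NH:1]>>CC(=O)ON[C:3](=O)[C:6](=O)[NH2:1]`. The steps classed with this one are steps that start from two molecules, taken from a public data set and computed anew; they share one pattern of bonds with it: a carbon-carbon bond forms, a hydrogen-nitrogen bond forms, a carbon-hydrogen bond breaks and a carbon-nitrogen double bond becomes a single bond. In the steps of one class the same bonds change and the same ones share an atom; the members have at most 10 non-hydrogen atoms.

One molecule, `CC(=O)ON[CH:3]=O`, is a formamide with an acetoxy group on nitrogen. Its C3 carries the formyl hydrogen H3 and a doubly bonded oxygen, and its third neighbour is that nitrogen. The nitrogen holds one hydrogen of its own and a single bond to an oxygen, and that oxygen is bonded to an acetyl group. The other molecule, `[NH:1]=[C:6]=O`, is isocyanic acid, an open chain of three heavy atoms. C6 stands in the middle, doubly bonded to its oxygen on one side and to N1 on the other, and N1 carries one hydrogen. H3 is the atom that moves across, from carbon to nitrogen: the C3-H3 bond breaks and the N1-H3 bond forms. In the same step C3 takes up C6, the C3-C6 bond forms, and C6-N1 drops to a single bond. At the saddle point the reacting atoms form a ring of four atoms: C3, C6, N1 and H3. New in the product, `CC(=O)ON[C:3](=O)[C:6]([NH2:1])=O`, is the bond between two carbonyl carbons: C3 bears C6 where it bore H3, and N1 is now an amino nitrogen with two hydrogens, bonded to C6.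

On geometries from B3LYP-D3(BJ)/def2-SVP throughout: electronic energies in the gas phase, with barriers from the separated molecules. At B3LYP/def2-SVP this step's barrier is 68.8 kcal/mol, at B3LYP-D3(BJ)/def2-SVP 63.7 kcal/mol: a move by -5.1 kcal/mol. Among the 76 steps of its class computed alike the median move is -4.4 kcal/mol; between -6.0 kcal/mol and -3.3 kcal/mol lie eight of ten: this step lies inside that span. What carries over to a next step computed alike is the barrier at B3LYP/def2-SVP plus the class's median, with an allowance of 1.6 kcal/mol, as an estimate of the barrier at B3LYP-D3(BJ)/def2-SVP: in the class itself that held for eight of ten or more of the steps. Left as it stands, this step's 68.8 kcal/mol at B3LYP/def2-SVP lies 5.1 kcal/mol from its barrier at B3LYP-D3(BJ)/def2-SVP; the class's median added gives a sum of 64.4 kcal/mol, 0.7 kcal/mol away: within the allowance. This step is itself among the 76 steps counted.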